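How high is the barrier for the step in front of us, and what does its transition state look like?

Let us start with what the forecaster could see: the structures and the bonds that change, with no number from the calculation. The step as drawn runs `C[C@@H:7]1[CH:9]=[C:5](c2ccco2)[CH2:4][C:6]1=[O:1]>>C/[CH:7]=[CH:9]\[C:5](c1ccco1)=[CH2:4].[C-:6]#[O+:1]`. The step drawn here, read from left to right, is a cheletropic loss of carbon monoxide from a cyclic ketone to a diene. The reactant holds a five-membered ring. C6 carries O1 and is bonded to C7 and C4. C7 carries the methyl group, C5 carries the furan ring, and C9 and C5 share the ring double bond. On the way to the drawn products, C7-C6 and C4-C6 break, C7-C9 and C5-C4 rise to double bonds, and C9-C5 drops to a single bond.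

The forecaster reasoned that two strong carbon-carbon bonds must stretch before the diene and the carbon-oxygen triple bond pay the debt back. It argued that the furan ring on C5 and the methyl group on C7 should ease the climb against a bare parent ring, and it judged the barrier from those two points. Stretching C4-C6 should build an allylic fragment over C4, C5 and C9 with the furan ring on its central carbon. The forecaster thought the furan ring a stronger donor than the methyl group on C7. C4-C6 should therefore run ahead and be the longer of the two at the transition state, with C7-C6 trailing. The forecaster pictured both bonds as stretched and short of separation. It concluded that carbon monoxide would be only partly formed and that the transition state would be central.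

Now for the calculation. Unless something else is named, an energy here is an electronic energy at ωB97M-V/def2-TZVP on geometries from B3LYP-D3(BJ)/def2-SVP in the gas phase, and a barrier is counted from the minimum at the reactant end of the path. The barrier in electronic energy above the minimum at the reactant end of the path in the gas phase, always with the saddle point and the minima on both sides as optimised at B3LYP-D3(BJ)/def2-SVP, comes to 57.4 kcal/mol at B3LYP-D3(BJ)/def2-SVP, 58.0 kcal/mol at M06-2X/6-311+G(d,p), 64.9 kcal/mol at PBE0-D3(BJ)/def2-SVP, 62.8 kcal/mol at ωB97X-D/def2-TZVP and 60.5 kcal/mol at ωB97M-V/def2-TZVP. The blind forecast of 46.0 kcal/mol for the barrier in electronic energy above the minimum at the reactant end of the path at ωB97M-V/def2-TZVP//B3LYP-D3(BJ)/def2-SVP in the gas phase lies 14.5 kcal/mol under the calculated value. The step also carries a reaction energy of 27.4 kcal/mol in electronic energy between the minima at the two ends of the path at ωB97M-V/def2-TZVP//B3LYP-D3(BJ)/def2-SVP in the gas phase.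

Two continuum models of the medium come next. Going from the gas phase to the SMD (solvation model based on density) continuum model of toluene at B3LYP-D3(BJ)/def2-SVP, in electronic energy, raises the barrier, counted from the reactant at its lowest located minimum, by 2.7 kcal/mol. Going from the gas phase to the SMD (solvation model based on density) continuum model of acetonitrile at B3LYP-D3(BJ)/def2-SVP, in electronic energy, raises the barrier, counted from the reactant at its lowest located minimum, by 3.5 kcal/mol.

Now the geometry of the ring. The path opens with a C7-C6 distance of 1.54 Å at the reactant end of the path and a C4-C6 distance of 1.53 Å. The optimised structure at the transition state has a C7-C6 distance of 2.17 Å at the transition state, and the forecast of 2.15 Å for C7-C6 is 0.02 Å shorter than the calculated value and counts as a hit. The same structure has a C4-C6 distance of 2.14 Å. The forecast of 2.25 Å for C4-C6 is 0.11 Å longer than the calculated value and counts as a hit.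

What of the electrons in these bonds? By bond order is meant the Wiberg bond order in the IAO basis, by charge the IAO charge, at B3LYP-D3(BJ)/def2-SVP. The transition state carries a C7-C6 bond order of 0.35 at the transition state and a C4-C6 bond order of 0.40. Around the remaining carbon chain stand a C7-C9 bond order of 1.43, a C5-C4 bond order of 1.36 and a C9-C5 bond order of 1.35. The departing fragment has a C6-O1 bond order of 2.26. The carbonyl carbon carries 0.39 e on C6 at the reactant end of the path and then 0.19 e on C6 at the transition state.

How far has the step come at the saddle point? Along the path the bonds change in one stage. C7-C6 has covered 63% of the way to its product bond order at the transition state, and C4-C6 has covered 59% of the way to its product bond order. The two breaking bonds have made 61% of their change in bond order on average. The blind forecast that the transition state would be central does not hold: the transition state is late.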